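How high is the barrier for this step, and what does its transition state look like?

Let us take that slowly, starting with the forecaster who tried it blind. The forecaster could see the structures and was told which bonds change, the level and the medium; it could see no energy, no length and no charge. You have the same drawing in front of you, so look at it with me. The step as drawn is `c1coc([C:3]2=[CH:7][C@H:1]3O[C@@H:4]2[CH:2]=[CH:6]3)n1>>[CH:6]#[CH:2].c1coc(-[c:3]2[cH:4]o[cH:1][cH:7]2)n1`.

As drawn, from left to right, this step is a retro-Diels-Alder loss of an alkyne from a 7-oxanorbornadiene to a furan.

C1 and C4 are the bridgeheads. They are joined in three ways: through the oxygen atom, through C7 and C3, and through C6 and C2. Each of the two carbon bridges holds a double bond, C3-C7 and C6-C2. The oxazole ring stands on C3, next to C4. In the step, C4-C2 and C1-C6 break. The C6-C2 unit departs as the alkyne, and the oxygen, C1, C7, C3 and C4 remain as a furan ring that carries the oxazole on C3. C4-C3 and C7-C1 rise to double bonds, C6-C2 rises to a triple bond, and C3-C7 drops to a single bond.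

Now follow the forecaster's reasoning. The forecaster reasoned that forming the furan and releasing a small molecule should make the step strongly exergonic. It concluded that the transition state should therefore be early. The forecaster assumed that moderate heating should open oxygen-bridged rings of this sort, and it expected a barrier to match. The forecaster thought the oxazole should have a small effect on the two breaking bonds, and it expected their lengths to stay close to each other.

Now to the calculation, beginning with those two bonds. The optimised reactant has C4-C2 measuring 1.55 Å at the reactant end of the path and C1-C6 measuring 1.55 Å. Move to the saddle point and take one bond at a time. The structure there has C4-C2 measuring 2.06 Å at the transition state. The forecast of 2.23 Å for C4-C2 was 0.17 Å too long. Its partner comes with C1-C6 measuring 2.26 Å. The forecast of 2.19 Å for C1-C6 was 0.07 Å too short, which counts as a hit.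

The saddle point carries a single imaginary frequency of 557i cm-1. Within that mode, C4-C2 makes up 59% of the stretching of the two breaking bonds in the imaginary mode, and C1-C6 makes up 41% of the stretching of the two breaking bonds in the imaginary mode.

Lengths alone tell only part of the story, so let us look at the bonding too. Charges are IAO charges and bond orders are Wiberg bond orders in the IAO basis, at B3LYP-D3(BJ)/def2-SVP. The two breaking bonds stand at a bond order of 0.43 for C4-C2 at the transition state and a bond order of 0.35 for C1-C6. Inside the furan ring in the making, the computed structure shows a bond order of 1.23 for C4-C3, a bond order of 1.35 for C7-C1 and a bond order of 1.45 for C3-C7. The departing unit has a bond order of 2.49 for C6-C2. C4-C2 has covered 56% of the way to its product bond order, and C1-C6 has covered 64% of the way to its product bond order. On average the two breaking bonds stand at 60% of their change in bond order. On its place along the path, the blind forecast that the transition state would be early does not hold: this is a central transition state. Along the path the bonds change in one stage.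

The charges belong here as well, each beside its starting value. One departing carbon has a charge of -0.16 e on C6 at the reactant end of the path and a charge of -0.22 e on C6 at the transition state. The other has a charge of -0.15 e on C2 at the reactant end of the path and a charge of -0.21 e on C2 at the transition state. One bridgehead has a charge of 0.08 e on C4 at the reactant end of the path and a charge of 0.07 e on C4 at the transition state. The other has a charge of 0.08 e on C1 at the reactant end of the path and a charge of 0.05 e on C1 at the transition state.

That brings us to the energies you asked about. Barriers are counted from the minimum at the reactant end of the path; unless something else is named they are given in free energy (low modes after Grimme, 1 atm), in the gas phase, at ωB97M-V/def2-TZVP//B3LYP-D3(BJ)/def2-SVP. For the step as a whole, the calculation has a reaction energy in free energy (low modes after Grimme, 1 atm) between the minima at the two ends of the path at ωB97M-V/def2-TZVP//B3LYP-D3(BJ)/def2-SVP in the gas phase that comes to 6.8 kcal/mol. At this level and between these minima, the blind forecast of a strongly exergonic step does not hold: the step is endergonic.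

What do the surroundings do? Going from the gas phase to a conductor-like polarizable continuum model of acetonitrile at B3LYP-D3(BJ)/def2-SVP, in electronic energy, moves the barrier, counted from the reactant at its lowest located minimum, by 0.2 kcal/mol, which counts as about the same. Going from the gas phase to the SMD (solvation model based on density) continuum model of acetonitrile at B3LYP-D3(BJ)/def2-SVP, in electronic energy, raises the barrier, counted from the reactant at its lowest located minimum, by 1.3 kcal/mol.

Last comes the height of the climb itself. For the climb, keeping the structures of the saddle point and of the minima on both sides as B3LYP-D3(BJ)/def2-SVP gave them, the barrier in free energy (low modes after Grimme, 1 atm) above the minimum at the reactant end of the path in the gas phase is 33.4 kcal/mol at B3LYP-D3(BJ)/def2-SVP, 35.5 kcal/mol at B3LYP-D3(BJ)/6-31G(d), 37.9 kcal/mol at PBE0-D3(BJ)/def2-TZVP, 39.9 kcal/mol at ωB97X-D/def2-SVP and 38.1 kcal/mol at ωB97M-V/def2-TZVP. The blind forecast of 27.0 kcal/mol for the barrier in free energy (low modes after Grimme, 1 atm) above the minimum at the reactant end of the path at ωB97M-V/def2-TZVP//B3LYP-D3(BJ)/def2-SVP in the gas phase was 11.1 kcal/mol too low.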